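In `C=[CH:1][C:3](=O)[NH:7]C>>C[N:7]=[C:3]=O.C=[CH2:1]`, C1-H7 has to form, and N7-H7 and C3-C1 have to break.

By its class are meant the steps of two public data sets, computed anew, that share its pattern of bonds formed, broken and changed in order between the same elements.

What is the starting molecule? It is `C=[CH:1][C:3](=O)[NH:7]C`, the amide of acrylic acid and methylamine. C3 is the carbonyl carbon: it carries its oxygen by a double bond, and N7 and the vinyl carbon C1 each by a single bond.

What sits at the reacting atoms? N7 bears a methyl group and H7, the one hydrogen on that nitrogen. C1 bears a hydrogen of its own and a double bond to a terminal methylene group. C3 bears no hydrogen.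

Which atoms are linked at the saddle point? There the reacting atoms form a ring of four atoms, running from C1 to C3, from C3 to N7, from N7 to H7 and from H7 back to C1.

Which bonds are the same on both sides as drawn? These are the carbon-oxygen double bond at C3, the double bond between C1 and its methylene group, and the bond between N7 and its methyl group.

What is new in the products? N7-C3 rises to a double bond, and one molecule has become two: methyl isocyanate, `C[N:7]=[C:3]=O`, and ethene, `C=[CH2:1]`. C3 now bears two double bonds, one to N7 and one to its oxygen. N7 now bears the methyl group and no hydrogen, and C1 now carries the former H7.

Electronic energies in the gas phase, barriers from the minimum at the reactant end of the path; both levels on geometries from B3LYP-D3(BJ)/def2-SVP.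

The barrier of this step: 76.2 kcal/mol at B3LYP/def2-SVP; 76.5 kcal/mol at B3LYP-D3(BJ)/def2-SVP; the move, +0.3 kcal/mol. Over 175 steps of the class, computed alike, that change has a median of 0.0 kcal/mol; its middle eight tenths run from -0.5 kcal/mol to +0.6 kcal/mol: this step lies inside that span. A small median move, 0.0 kcal/mol: what counts on a next step of this class computed alike is the allowance, 0.6 kcal/mol around the barrier at B3LYP/def2-SVP with the median added: it held in eight of ten or more of these steps. This step's own sum, 76.2 kcal/mol, misses its barrier at B3LYP-D3(BJ)/def2-SVP by 0.3 kcal/mol: within the allowance; without the median added the miss is 0.3 kcal/mol; this step is itself among the 175 steps counted.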